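Write this step on the board and look at it with me: `c1ccc(O[CH2:7][C:5](=[O:3])[N-:2][Br:8])cc1>>c1ccc(O[CH2:7][N:2]=[C:5]=[O:3])cc1.[Br-:8]`. As drawn, from left to right, this step is a Hofmann rearrangement of an N-haloamide anion to an isocyanate and a halide ion. Now find N2: it bears the formal negative charge and the bromine. That atom drew the forecaster's first thought. The forecaster reasoned that the lone pair on N2 would push out bromide as a leaving group. It pictured the phenoxymethyl group sliding across to N2 and quenching the electron deficiency that would develop there.

What has to change? You can read that off the drawing. C5 carries the carbonyl oxygen O3 and also C7, the carbon of the phenoxymethyl group. C7-N2 forms while C7-C5 and N2-Br8 break, and C5-N2 rises to a double bond. All of this is drawn as one step.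

How high should the barrier be? The forecaster argued that bromide should leave readily and that the charge on N2 should supply the push. The forecaster reasoned that the ether oxygen would give C7 a small extra push. It judged that the primary carbon C7 would be no exceptional migrator. The forecaster guessed a barrier from these points. You will meet its figure next to the calculated one.

And the geometry of the saddle point? The forecaster expected N2-Br8 to be strongly stretched, since it thought the departure of the leaving group would start the event. The forecaster expected C7-C5 to stretch less, since C7 would be bridging C5 and N2 with partial bonds to both. The transition state should then lie near the middle of the path, with breaking and making both partly advanced.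

Now to the calculation. Energies are given in free energy (harmonic, 1 atm) at ωB97M-V/def2-TZVP//B3LYP-D3(BJ)/ma-def2-SVP (with p functions on hydrogen) in a conductor-like polarizable continuum model of water, unless something else is named, and a barrier is counted from the minimum at the reactant end of the path; the geometries were optimised in that medium too.

How high is the climb, then? The calculation gives a barrier in free energy (harmonic, 1 atm) above the minimum at the reactant end of the path at ωB97M-V/def2-TZVP//B3LYP-D3(BJ)/ma-def2-SVP (with p functions on hydrogen) in a conductor-like polarizable continuum model of water that comes to 18.6 kcal/mol. The blind forecast of 22.0 kcal/mol for the barrier in free energy (harmonic, 1 atm) above the minimum at the reactant end of the path at ωB97M-V/def2-TZVP//B3LYP-D3(BJ)/ma-def2-SVP (with p functions on hydrogen) in a conductor-like polarizable continuum model of water lies 3.4 kcal/mol over the calculated value. For the whole step, the computed profile has a reaction energy in free energy (harmonic, 1 atm) between the minima at the two ends of the path at ωB97M-V/def2-TZVP//B3LYP-D3(BJ)/ma-def2-SVP (with p functions on hydrogen) in a conductor-like polarizable continuum model of water that comes to -43.7 kcal/mol.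

Turn to the carbon-carbon bond that breaks. The optimised structures show C7-C5 measuring 1.55 Å at the reactant end of the path and C7-C5 measuring 1.78 Å at the transition state. The forecast of 1.85 Å for C7-C5 is 0.07 Å longer than the calculated value and counts as a hit.

What about the bond to bromine? Here you find N2-Br8 measuring 1.95 Å at the reactant end of the path and N2-Br8 measuring 2.56 Å at the transition state. The forecast of 2.35 Å for N2-Br8 is 0.21 Å shorter than the calculated value.

The new bond deserves a glance as well, with C7-N2 measuring 2.16 Å and C7-N2 measuring 1.44 Å at the product end of the path.

How far has each bond come at the saddle point? The charges are IAO charges and the bond orders are of Wiberg's kind, in the IAO basis, at B3LYP-D3(BJ)/ma-def2-SVP (with p functions on hydrogen). Where does the charge go? On the bromine you see a charge of -0.09 e on Br8 at the reactant end of the path and a charge of -0.70 e on Br8 at the transition state. On the nitrogen you see a charge of -0.58 e on N2 at the reactant end of the path and a charge of -0.38 e on N2 at the transition state.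

Now take the bonds one at a time. For the new bond, C7-N2 has covered 20% of the way to its product bond order. For the carbon-carbon bond, C7-C5 has covered 42% of the way to its product bond order. For the bond to bromine, N2-Br8 has covered 66% of the way to its product bond order. On average the three forming and breaking bonds stand at 43% of their change in bond order. Compare the two breaking bonds directly: the bond order of C7-C5 at the transition state, 0.53, is larger than that of N2-Br8, 0.32. The cumulene unit is taking shape as well, with a C5-N2 bond order of 1.78 at the transition state and an O3-C5 bond order of 1.59. Along the path the bonds change in one stage.

And the position of the saddle point along the path? The blind forecast that the transition state would be central holds: the transition state is central.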